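`C[C:7](=[CH2:8])/[CH:3]=[CH:2]/Cl.N#C/[CH:9]=[CH:4]/Cl`

Six atoms carry every change of this step: C8, C7, C3 and C2 of the diene `[CH2:8]=[C:7](C)/[CH:3]=[CH:2]/Cl`, and C9 and C4 of its partner `N#C/[CH:9]=[CH:4]/Cl`. What has to happen among them can be read from the drawings. C8-C4 forms and C2-C9 forms. C8-C7, C3-C2 and C4-C9 each drop to a single bond. C7-C3 rises to a double bond. The outcome is `C[C:7]1=[CH:3][C@@H:2](Cl)[C@@H:9](C#N)[C@H:4](Cl)[CH2:8]1`, with a chlorine on C2, a chlorine on C4 and the cyano group on C9 between them. At the saddle point the reacting atoms form a ring of six atoms, and its shape is endo.

A sceptic now asks what a barrier for this step means before any figure is quoted. At which level were the structures found, which kind of energy is meant, and from where is the climb counted? The convention comes first: what follows is electronic energy at B3LYP-D3(BJ)/def2-SVP in the gas phase wherever nothing else is named, with each barrier counted from the separated molecules. The saddle point and the minima on both sides were optimised at that level alone; every other level named below is a single point on those structures.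

How high is the barrier at the geometry's own level, and what does each of the other three levels give? In the calculation, the barrier in electronic energy above the separated molecules in the gas phase, always with the saddle point and the minima on both sides as optimised at B3LYP-D3(BJ)/def2-SVP, comes to 13.3 kcal/mol at B3LYP-D3(BJ)/def2-SVP, 24.5 kcal/mol at B3LYP/def2-SVP, 17.3 kcal/mol at B3LYP-D3(BJ)/def2-TZVP and 20.0 kcal/mol at M06-2X/def2-TZVP.

The same question can be put to the reaction energy, level by level. The geometry's own level yields a -47.0 kcal/mol reaction energy in electronic energy between the separate, relaxed molecules of the two sides at B3LYP-D3(BJ)/def2-SVP in the gas phase. With the dispersion term left out, the result is a -37.4 kcal/mol reaction energy in electronic energy between the separate, relaxed molecules of the two sides at B3LYP/def2-SVP//B3LYP-D3(BJ)/def2-SVP in the gas phase. Next stands a -39.2 kcal/mol reaction energy in electronic energy between the separate, relaxed molecules of the two sides at B3LYP-D3(BJ)/def2-TZVP//B3LYP-D3(BJ)/def2-SVP in the gas phase. The fourth level returns a -45.0 kcal/mol reaction energy in electronic energy between the separate, relaxed molecules of the two sides at M06-2X/def2-TZVP//B3LYP-D3(BJ)/def2-SVP in the gas phase.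

What remains to be known is how each barrier stands against that of the geometry's own level. As for the dispersion term, at B3LYP-D3(BJ)/def2-SVP, in electronic energy, the D3(BJ) dispersion term lowers the barrier, counted from the separated molecules, by 11.2 kcal/mol. For the second basis set, in electronic energy in the gas phase, the change from B3LYP-D3(BJ)/def2-SVP to B3LYP-D3(BJ)/def2-TZVP//B3LYP-D3(BJ)/def2-SVP raises the barrier, counted from the separated molecules, by 4.0 kcal/mol. And for the fourth level, in electronic energy in the gas phase, the change from B3LYP-D3(BJ)/def2-SVP to M06-2X/def2-TZVP//B3LYP-D3(BJ)/def2-SVP raises the barrier, counted from the separated molecules, by 6.7 kcal/mol.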